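The bonds to make and break carry their atom labels in `C1=[N:7][C@H:6]2C[C@H:1]2O1>>C1=[N+:7]=[C-:6]C[CH2:1]O1`.

The steps of one class all share one pattern of changing bonds between the same elements; in this step a carbon-hydrogen bond forms, a carbon-carbon bond breaks, a carbon-hydrogen bond breaks and a carbon-nitrogen single bond becomes a double bond; the members are steps that start from one molecule, taken from two public data sets and computed anew. The class takes in which changing bonds share an atom and leaves out all else in a structure; in size the members go up to 10 non-hydrogen atoms.

The reactant is two fused rings that share the C1-C6 bond. The five-membered ring runs from C1 through the ring oxygen to a carbon that carries one hydrogen and a double bond to N7, and on from N7 to C6. The three-membered ring is C1, C6 and a methylene carbon. C6 bears H6 and is tied to N7, C1 and the methylene carbon. C1 bears one hydrogen and is tied to the ring oxygen, C6 and the methylene carbon. The molecule carries no formal charges.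

In this step C6-H6 breaks and C1-H6 forms, which puts H6 on C1. C1-C6 breaks as well, and N7-C6 rises to a double bond. At the saddle point C1, H6 and C6 form a ring of three atoms, and N7 lies outside it.

The product is a single six-membered ring. C1 now bears two hydrogens. N7 now stands between two double bonds and carries a formal positive charge, and C6, with a formal negative charge, is bonded to N7 and the methylene carbon alone.

The two barriers are taken from the minimum at the reactant end of the path; one level serves throughout, B3LYP-D3(BJ)/def2-SVP, for geometries and harmonic frequencies too; free energies are for an ideal gas at 1 atm, 298.15 K; in this class one molecule passes through the saddle point. Three terms lead from the electronic barrier to the free energy of activation: zero-point energy, thermal enthalpy, and minus the temperature times the entropy, each as a change. This step's barrier: 67.3 kcal/mol in electronic energy, 63.8 kcal/mol in free energy; the correction is -3.5 kcal/mol. -5.5 kcal/mol is the median correction over 89 of the class's steps, and -6.4 kcal/mol to -4.3 kcal/mol holds four in five of them; the step told here lies over that range. With only the electronic barrier of a further step in hand: take off 5.5 kcal/mol, keep 1.2 kcal/mol as margin; at least four of five counted steps lay inside. Applied here the rule yields 61.8 kcal/mol, the calculation 63.8 kcal/mol; that leaves 2.0 kcal/mol, which is outside the margin.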